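Bonds at stake in `COC(=O)[CH:7]=[N+:9]=[N-:5].CN(C)C(=O)[C:4]#[N:2]>>COC(=O)[C@@H:7]1[N:9]=[N:5][N:2]=[C:4]1C(=O)N(C)C`: C7-C4 and N5-N2 have to be made, C7-N9 drops to a single bond, and C4-N2 goes from triple to double as drawn. As drawn, from left to right, this step is a 1,3-dipolar cycloaddition of a diazo compound to a nitrile.

On the left, `COC(=O)[CH:7]=[N+:9]=[N-:5]` is methyl diazoacetate. Its C7 carries one hydrogen and the methyl ester group and heads the chain C7, N9, N5, with a formal plus charge on N9 and a formal minus charge on N5. Its partner `CN(C)C(=O)[C:4]#[N:2]` is a nitrile: C4 carries the dimethylamide group through that group's carbonyl carbon, and N2 is the other end of the cyano group. On the right, `COC(=O)[C@@H:7]1[N:9]=[N:5][N:2]=[C:4]1C(=O)N(C)C` is one molecule with a five-membered ring of two carbons and three nitrogens, running C7, N9, N5, N2, C4 and back to C7. Note for later: no pair of atoms bonded on the left is apart on the right. The formal charges on N9 and N5 are gone. C7 now has four single bonds, to hydrogen, the ester carbon, N9 and C4, and is drawn as a stereocentre. C4 ends up bonded to the amide carbon and C7, with its double bond to N2.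

Both levels are run on one set of geometries, from B3LYP-D3(BJ)/def2-SVP; reaction energies are differences between the separate, relaxed molecules of the two sides; electronic energies in the gas phase are used throughout. This step's reaction energy is -6.5 kcal/mol at B3LYP-D3(BJ)/def2-SVP and -0.5 kcal/mol at B3LYP-D3(BJ)/def2-TZVP: a shift of +6.0 kcal/mol. In this class, with 63 steps counted, shifts run from +3.6 kcal/mol to +6.5 kcal/mol in eight cases of ten, with a median of +4.6 kcal/mol; this step, one of those counted, lies inside that span. For a further step of this class, add 4.6 kcal/mol to the value at B3LYP-D3(BJ)/def2-SVP, and the result estimates its reaction energy at B3LYP-D3(BJ)/def2-TZVP; the margin is 1.9 kcal/mol, as far as that span reaches from the median; such a margin covers the move from one level to the other and says nothing of the error left at the second. This step by the rule: -6.5 kcal/mol plus 4.6 kcal/mol comes to -1.9 kcal/mol; at B3LYP-D3(BJ)/def2-TZVP the calculation gives -0.5 kcal/mol, a gap of 1.4 kcal/mol, inside the margin. B3LYP-D3(BJ)/def2-TZVP puts this step's reaction energy too high: on the same geometries ωB97M-V/def2-TZVP gives -8.8 kcal/mol.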